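In `O=[C:5]=[NH:9].C=[C:2]=[CH:8][CH3:6]>>C=[C:2]([C:5](=O)[NH2:9])[CH:8]=[CH2:6]`, two bonds have to be made, C5-C2 and N9-H6, and one has to be broken, C6-H6. The steps of its class are taken from two public data sets and computed anew: those in which the same pattern of bonds between the same elements forms, breaks and changes in order.

One molecule, `[NH:9]=[C:5]=O`, is isocyanic acid. Its C5 is a carbon with two double bonds, one to oxygen and one to N9, and N9 carries a single hydrogen. The other molecule, `C=[C:2]=[CH:8][CH3:6]`, is buta-1,2-diene, an allene. Its central carbon C2 has two double bonds as well, one to a methylene end and one to C8. C8 carries one hydrogen and the methyl carbon C6, and H6 is one of the three hydrogens on C6.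

The new C5-C2 bond joins the central carbon of the one molecule to the central carbon of the other. H6 passes from the methyl carbon C6 to the nitrogen N9: C6-H6 breaks and N9-H6 forms. Three bonds change their order in the same step. C2-C8 drops to a single bond. C8-C6 rises to a double bond. C5-N9 drops to a single bond. The oxygen on C5 and the methylene end on C2 keep their double bonds as drawn. At the saddle point the reacting atoms form a ring of six atoms: C5, C2, C8, C6, H6 and N9.

The product, `[CH2:6]=[CH:8][C:2](=C)[C:5]([NH2:9])=O`, is a primary amide. New in it are the C5-C2 bond, which places the amide carbon on C2, a second hydrogen on N9, and a vinyl group made of C8 and C6, with C6 now a methylene end.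

The geometries come from B3LYP-D3(BJ)/def2-SVP; the barriers, electronic energies in the gas phase, count from the separated molecules. From M06-2X/def2-TZVP to ωB97M-V/def2-TZVP this step's barrier goes from 41.2 kcal/mol to 41.1 kcal/mol: by -0.1 kcal/mol. For that change the class's median is +1.4 kcal/mol over 52 steps computed alike; eight of ten lie between +0.3 kcal/mol and +2.1 kcal/mol; this step lies under the lower end of that span. For a next step of this class computed alike: add the class's median to the barrier at M06-2X/def2-TZVP and allow for 1.1 kcal/mol: in eight of ten or more of these steps the sum lay that near the barrier at ωB97M-V/def2-TZVP. For this step the sum did not come within the allowance: 42.6 kcal/mol, 1.5 kcal/mol from its barrier at ωB97M-V/def2-TZVP; taken as it is, the barrier at M06-2X/def2-TZVP misses that at ωB97M-V/def2-TZVP by 0.1 kcal/mol; this step is itself among the 52 steps counted.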